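`O=[S:4]1(=O)[CH2:10][CH:3]=[CH:9][C:2](Br)=[CH:5][CH2:8]1`

The drawing places two oxygen atoms on S4 and bonds two methylene carbons, C10 and C8, to it: `O=[S:4]1(=O)[CH2:10][CH:3]=[CH:9][C:2](Br)=[CH:5][CH2:8]1>>O=[S:4]=O.Br/[C:2](=[CH:9]/[CH:3]=[CH2:10])[CH:5]=[CH2:8]`. The step drawn here, read from left to right, is a cheletropic loss of sulfur dioxide from a 2,7-dihydrothiepine 1,1-dioxide to a hexa-1,3,5-triene whose middle double bond is cis along the chain. The reactant is a seven-membered ring of one sulfur and six carbons, running S4, C10, C3, C9, C2, C5, C8. Bromine sits on C2, which bears no hydrogen; C3, C9 and C5 bear one hydrogen each. Two bonds break, C10-S4 and C8-S4, and S4 leaves with both its oxygen atoms. The six carbons form an open chain with C10 and C8 as its methylene ends. The ring double bonds are C3-C9 and C2-C5, and each drops to a single bond. C10-C3 rises to a double bond, as do C9-C2 and C5-C8. Counted from C8, C2 is the third carbon of the chain. Barriers are told in electronic energy, at B3LYP-D3(BJ)/def2-SVP; barriers are heights above the reactant at its lowest located minimum; the structures are the gas-phase ones throughout, and a solvent model is laid on them in single-point calculations. For this step a barrier of 20.3 kcal/mol in the gas phase stands beside one of 21.0 kcal/mol in a conductor-like polarizable continuum model of toluene, a shift of +0.7 kcal/mol with the change of medium. With 137 steps of this class counted, eight of ten shifts lie from +0.1 kcal/mol to +0.8 kcal/mol, around a median of +0.6 kcal/mol; this step belongs to those counted and lies within that span. With a further step of the class in view, the barrier in the conductor-like model of toluene is estimated as the one in the gas phase plus 0.6 kcal/mol, the margin being 0.5 kcal/mol, the farthest that the span runs from its median; the margin is on the shift alone, not on how true the continuum model is; with 0.5 kcal/mol of margin on 0.6 kcal/mol, eight cases of ten share the sign of the shift, while its size runs from +0.1 kcal/mol to +0.8 kcal/mol. On the present step 20.3 kcal/mol plus 0.6 kcal/mol comes out at 20.9 kcal/mol; in the conductor-like model of toluene the calculation finds 21.0 kcal/mol; the gap, 0.1 kcal/mol, lies inside the margin; without the 0.6 kcal/mol of the rule the gap is 0.7 kcal/mol. This step's gas-phase barrier is better taken from ωB97M-V/def2-TZVP, which on the same geometries gives 37.5 kcal/mol.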